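The bonds we have to talk about stand in this drawing: `COC(=O)[C:3](C#N)=[N+:8]=[N-:1].C1CC1[N:9]=[CH2:7]>>COC(=O)[C@@:3]1(C#N)[N:8]=[N:1][N:9](C2CC2)[CH2:7]1`. C3-C7 forms and N1-N9 forms. C3-N8 drops to a single bond, and C7-N9 drops to a single bond. Let us read the two partners slowly. C3 carries the ester group and the cyano group and is bonded to N8, which has a formal positive charge, and N1 stands at the end of that chain with a formal negative charge. On the other partner, C7 is a methylene end doubly bonded to N9, and N9 bears the cyclopropyl ring. C3 meets C7 and N1 meets N9, so a five-membered ring closes through C3, N8, N1, N9 and C7.

The step drawn here, read from left to right, is a 1,3-dipolar cycloaddition of a diazo compound to an imine.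

We put the open questions on the board. How high is the climb to the saddle point? From which starting point do we count it? How does the number move when we change the level of theory, and when we change the medium? And where does the step end in energy?

Before we write down any energy, we fix the convention: unless the sentence names something else, read every energy as electronic energy at ωB97M-V/def2-TZVP on geometries from B3LYP-D3(BJ)/def2-SVP in the gas phase and every barrier as measured from the separated molecules. For this pair of molecules the calculation finds a barrier that comes to 24.6 kcal/mol in electronic energy above the separated molecules at ωB97M-V/def2-TZVP//B3LYP-D3(BJ)/def2-SVP in the gas phase.

The two partners also form a complex, and that complex is the minimum at the reactant end of the path. It is a starting point of its own. The same saddle point has a barrier that comes to 29.7 kcal/mol in electronic energy above the complex of the two partners at ωB97M-V/def2-TZVP//B3LYP-D3(BJ)/def2-SVP in the gas phase.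

How far apart do the two starting points lie on the level of the geometries themselves? Counted from the complex of the two partners the barrier in electronic energy at B3LYP-D3(BJ)/def2-SVP in the gas phase is 7.3 kcal/mol higher than counted from the separated molecules. The depth of the complex is no sharp number here: in a double-zeta basis close partners borrow each other's basis functions, and that lowers both the complex and the transition state by a few kcal/mol against the separated molecules.

Now we leave the structures on the board as they are and change only the method that prices them. Every value in the next line belongs to one and the same saddle point.

On the geometries optimised at B3LYP-D3(BJ)/def2-SVP, the saddle point's and those of the minima on both sides, the barrier in electronic energy above the separated molecules in the gas phase comes to 21.1 kcal/mol at B3LYP-D3(BJ)/def2-SVP, 26.4 kcal/mol at B3LYP/6-31G(d), 19.8 kcal/mol at PBE0-D3(BJ)/def2-SVP and 24.6 kcal/mol at ωB97M-V/def2-TZVP. Taking the geometries' own level as the reference, in electronic energy in the gas phase, the change from B3LYP-D3(BJ)/def2-SVP to B3LYP/6-31G(d)//B3LYP-D3(BJ)/def2-SVP raises the barrier, counted from the separated molecules, by 5.3 kcal/mol. With the same reference, in electronic energy in the gas phase, the change from B3LYP-D3(BJ)/def2-SVP to PBE0-D3(BJ)/def2-SVP//B3LYP-D3(BJ)/def2-SVP lowers the barrier, counted from the separated molecules, by 1.3 kcal/mol.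

Last, we swap the medium and keep everything else in place. We start with one solvent: at B3LYP-D3(BJ)/def2-SVP, in electronic energy, a conductor-like polarizable continuum model of acetonitrile in place of the gas phase raises the barrier, counted from the separated molecules, by 1.6 kcal/mol. Staying with that solvent, at B3LYP-D3(BJ)/def2-SVP, in electronic energy, the SMD (solvation model based on density) continuum model of acetonitrile in place of the gas phase moves the barrier, counted from the separated molecules, by 0.0 kcal/mol: the two values count as about the same. Turning to the other solvent, at B3LYP-D3(BJ)/def2-SVP, in electronic energy, a conductor-like polarizable continuum model of toluene in place of the gas phase moves the barrier, counted from the separated molecules, by 0.9 kcal/mol: the two values count as about the same. With that solvent's second model, at B3LYP-D3(BJ)/def2-SVP, in electronic energy, the SMD (solvation model based on density) continuum model of toluene in place of the gas phase moves the barrier, counted from the separated molecules, by 0.1 kcal/mol: the two values count as about the same.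

Where does the ring closure leave us?

The path shows a -8.2 kcal/mol reaction energy in electronic energy between the minima at the two ends of the path at B3LYP-D3(BJ)/def2-SVP in the gas phase.

The step shows a -13.3 kcal/mol reaction energy in electronic energy between the minima at the two ends of the path at ωB97M-V/def2-TZVP//B3LYP-D3(BJ)/def2-SVP in the gas phase.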